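`C=[C:3](O)[C:9](=[O:4])[C:7](N)=[C:5](N)N`

Four atoms make up the ring in which the bonds change at the saddle point: C3, C9, C7 and C5. In the reactant `C=[C:3](O)[C:9](=[O:4])[C:7](N)=[C:5](N)N`, C3 carries a hydroxyl group and a methylene end and is bonded to the carbonyl carbon C9. C9 in turn is bonded to C7, which bears one amino group, and C7 is doubly bonded to C5, which bears two. In the product `C=[C:3](O)[C:5](N)(N)[C:7](N)=[C:9]=[O:4]`, C3 has moved along this chain with its substituents. The bond C9-C3 breaks, and the new bond C3-C5 forms. C7-C5 drops to a single bond, and C9-C7 rises to a double bond. C9 is then left with two double bonds, one to C7 and one to O4, while C5 holds four single bonds.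

Every structure discussed below, the saddle point and the minima on both sides of it, was optimised at one level, and the other levels enter as single points on those structures. For the energies, the level is B3LYP-D3(BJ)/def2-SVP in the gas phase and the energies are given in electronic energy, unless something else is named; a barrier is counted from the minimum at the reactant end of the path.

Two questions are open. How far does the barrier of this migration move when the level is changed? And how high is it at each of the levels?

The shifts come first. The plainest change is to switch off the dispersion term while the rest of the level stays as it is: at B3LYP-D3(BJ)/def2-SVP, in electronic energy, the D3(BJ) dispersion term moves the barrier, counted from the minimum at the reactant end of the path, by 0.5 kcal/mol, which counts as about the same. The next change replaces the level as a whole. For the first of the two alternatives, in electronic energy in the gas phase, the change from B3LYP-D3(BJ)/def2-SVP to M06-2X/def2-TZVP//B3LYP-D3(BJ)/def2-SVP moves the barrier, counted from the minimum at the reactant end of the path, by 0.8 kcal/mol, which counts as about the same. For the second, in electronic energy in the gas phase, the change from B3LYP-D3(BJ)/def2-SVP to ωB97M-V/def2-TZVP//B3LYP-D3(BJ)/def2-SVP lowers the barrier, counted from the minimum at the reactant end of the path, by 1.1 kcal/mol.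

What these shifts show concerns this one saddle point and these four levels; nothing is claimed beyond them. The barriers themselves can now be set side by side: keeping the structures of the saddle point and of the minima on both sides as B3LYP-D3(BJ)/def2-SVP gave them, the barrier in electronic energy above the minimum at the reactant end of the path in the gas phase is 73.5 kcal/mol at B3LYP-D3(BJ)/def2-SVP, 74.0 kcal/mol at B3LYP/def2-SVP, 72.6 kcal/mol at M06-2X/def2-TZVP and 72.3 kcal/mol at ωB97M-V/def2-TZVP.

The remaining quantity is the energy difference between the two ends of the path, taken in the same order of levels. At the geometry's own level the step has a 39.3 kcal/mol reaction energy in electronic energy between the minima at the two ends of the path at B3LYP-D3(BJ)/def2-SVP in the gas phase. With the dispersion term removed, the result is a 40.0 kcal/mol reaction energy in electronic energy between the minima at the two ends of the path at B3LYP/def2-SVP//B3LYP-D3(BJ)/def2-SVP in the gas phase. The third level yields a 32.4 kcal/mol reaction energy in electronic energy between the minima at the two ends of the path at M06-2X/def2-TZVP//B3LYP-D3(BJ)/def2-SVP in the gas phase. The fourth level returns a 32.1 kcal/mol reaction energy in electronic energy between the minima at the two ends of the path at ωB97M-V/def2-TZVP//B3LYP-D3(BJ)/def2-SVP in the gas phase.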